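`N#C[c:9]1[cH:7][cH:2]o[cH:3]1.C1CC1[CH:1]=[O:6]>>N#C[C:9]1=[CH:7][C@H:2]2O[C@@H:3]1[O:6][C@@H:1]2C1CC1`

`CO[c:9]1[cH:7][cH:2]o[cH:3]1.C1CC1[CH:1]=[O:6]>>CO[C:9]1=[CH:7][C@H:2]2O[C@@H:3]1[O:6][C@@H:1]2C1CC1`

The two reactions shown share their class: either one, taken from left to right as drawn, is a hetero-Diels-Alder reaction of a diene with a heterodienophile.

The cyano member and the methoxy member have the same partner on the left-hand side: the aldehyde whose carbonyl carbon C1 carries a cyclopropyl ring and a double bond to O6. The second molecule on that side, in each member, is a furan ring with the carbons C2, C7, C9 and C3; C2 and C3 are the two bonded to the ring oxygen. On the right-hand side of each member stands one bicyclic molecule. Two bonds are present there that the left-hand side lacks: C2-C1 and C3-O6. They close a six-membered ring of C2, C7, C9, C3, O6 and C1, and the furan oxygen bridges C2 and C3 across it. No bond between two atoms is gone. C1-O6 drops to a single bond, C2-C7 and C9-C3 each drop to a single bond, and C7-C9 rises to a double bond. The one group that changes stands on C9: a cyano group in the cyano member, a methoxy group in the methoxy member. On the left-hand side, C9 is a furan ring carbon bonded to C3 and C7; on the right-hand side, it is one end of the C7-C9 double bond. The group sits on an atom whose bonds change, next to C3, one end of a new bond.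

For both members the reaction energy is taken between the separate, relaxed molecules of the two sides, right-hand side less left-hand side; structures are not part of the comparison: reactants and products are those optimised at B3LYP-D3(BJ)/def2-SVP for both levels; gas phase and electronic energy are common to the four reaction energies; lower means further towards the negative; at 1.0 kcal/mol or less apart, two reaction energies are too close to call.

The reaction energies at M06-2X/def2-TZVP are 6.5 kcal/mol (the cyano member) and 1.0 kcal/mol (the methoxy member); the two differ by 5.5 kcal/mol, with the methoxy member the lower.

At ωB97M-V/def2-TZVP the reaction energy of the cyano member is 4.8 kcal/mol and that of the methoxy member -0.8 kcal/mol; the difference comes to 5.6 kcal/mol, and the lower value belongs to the methoxy member.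

Subtracting the cyano member's reaction energy from the methoxy member's gives the energy of a formal exchange: the methoxy member's reaction forwards, the cyano member's backwards.

Putting ωB97M-V/def2-TZVP in place of M06-2X/def2-TZVP shifts the cyano member's reaction energy by -1.7 kcal/mol and the methoxy member's by -1.8 kcal/mol; the difference reads -5.5 kcal/mol at M06-2X/def2-TZVP and -5.6 kcal/mol at ωB97M-V/def2-TZVP and so changes by 0.1 kcal/mol.

The count for this class covers 527 pairs built from 530 reactions: this change of level shifts a reaction energy by 0.7 kcal/mol and the difference within a pair by 0.2 kcal/mol, median sizes; in eight pairs out of ten the difference changes by at most 0.5 kcal/mol; for the 373 pairs that can be ranked at M06-2X/def2-TZVP, the ranking at ωB97M-V/def2-TZVP is the same in 354, reversed in none and too close to call in 19; this pair was itself counted.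

For one more pair from the class, the difference at M06-2X/def2-TZVP serves as the estimate at ωB97M-V/def2-TZVP, to within 0.5 kcal/mol eight times out of ten; in 354 of the 373 ranked pairs the lower member stays the same; the 0.2 kcal/mol of a difference compares with 0.7 kcal/mol for a reaction energy on its own: at least double; what is measured is the change of level, not the error of either level.

This pair's own difference changes by 0.1 kcal/mol between the two settings, within the rule's 0.5 kcal/mol; and the methoxy member keeps the lower reaction energy from M06-2X/def2-TZVP to ωB97M-V/def2-TZVP.

How often such an estimate holds was counted on some computed cases of the class; for further cases it may hold less often.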